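Let us start at the reactant end of the path, where every bond still stands as drawn, and read the whole step from left to right: `C=CC[N+:5](=[CH2:7])[O-:9].CN(C)C(=O)[CH:3]=[CH2:4]>>C=CC[N:5]1[CH2:7][CH2:4][C@H:3](C(=O)N(C)C)[O:9]1`. The step drawn here, read from left to right, is a 1,3-dipolar cycloaddition of a nitrone to an alkene.

Take the left-hand molecule with me. N5 carries a formal positive charge and has three neighbours: C7, a methylene end joined to it by a double bond; O9, joined by a single bond and carrying a formal negative charge; and a carbon chain that ends in a double bond of its own. Now the right-hand molecule. C3 and C4 share a double bond, C4 is a methylene end, and C3 bears the dimethylcarbamoyl group.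

Next, look across the arrow. The right side holds a ring of five atoms: N5, C7, C4, C3 and O9. You can count two bonds that form to close it, C7-C4 and O9-C3. C7-N5 drops to a single bond, and C4-C3 drops to a single bond. N5-O9 is drawn single on both sides of the arrow. N5 and O9 have lost their formal charges, and the chain on N5 keeps its double bond.

Now for the conventions of the calculation: energies are given in electronic energy at B3LYP-D3(BJ)/def2-SVP in the gas phase and a barrier is counted from the complex of the two partners, unless something else is named. Also, charges are IAO charges and bond orders are Wiberg bond orders in the IAO basis.

Keep your eye on C7-C4 and O9-C3 as we set off along the path. 23% into the stretch of the path in which the bonds change, the electronic energy at B3LYP-D3(BJ)/def2-SVP in the gas phase stands at 6.9 kcal/mol above the complex of the two partners; C7-C4 is 2.37 Å long (bond order 0.18), O9-C3 is 2.43 Å long (0.13).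

Where does the transition state lie? The transition state lies at 44% of the stretch of the path in which the bonds change. How high is it? The calculation gives a barrier of 10.0 kcal/mol above the complex of the two partners, in electronic energy at B3LYP-D3(BJ)/def2-SVP in the gas phase, beside a barrier of 13.7 kcal/mol above the complex of the two partners, in electronic energy at ωB97M-V/def2-TZVP//B3LYP-D3(BJ)/def2-SVP in the gas phase. And how far have the bond changes come at that point? Judged by how far the bond changes have come at the transition state, 37% on average (under 40% early, over 60% late), the transition state is early; the per cent of the stretch says where it lies on the way, which is another measure. The optimised transition state is exo, with the amide carbonyl group s-cis to the reacting C3-C4 double bond, and its reacting atoms form a ring of five atoms. Along the path the bonds change in one stage.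

Move on along the path and look again at C7-C4 and O9-C3. 77% into the stretch of the path in which the bonds change, the electronic energy at B3LYP-D3(BJ)/def2-SVP in the gas phase stands at 3.2 kcal/mol below the complex of the two partners; C7-C4 is 1.61 Å long (bond order 0.90), O9-C3 is 1.95 Å long (0.61). At 77% of that stretch the path is not yet at its end: the energy there lies 19.3 kcal/mol above the minimum at the product end of the path. Overall, the step shows a reaction energy of -22.5 kcal/mol between the minima at the two ends of the path, in electronic energy at B3LYP-D3(BJ)/def2-SVP in the gas phase.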